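Two bonds change in `[H]/N=C1\O[C@H](C)[C@@H:3]1[NH2:8]>>C[C@H]1OC(=N)[C-:3]1[NH3+:8]`: C3-H3 breaks and N8-H3 forms. Which other reactions change the same two bonds, and what do their numbers say about this one before its own saddle point is located?

The structures come first. The reactant `[H]/N=C1\O[C@H](C)[C@@H:3]1[NH2:8]` is a four-membered ring made of one oxygen and three carbons. One ring carbon carries an exocyclic imine nitrogen, one carries a methyl group, and the ring carbon between them, C3, carries the hydrogen H3 and the amino nitrogen N8. In the product `C[C@H]1OC(=N)[C-:3]1[NH3+:8]` the ring is still there, and so are the imine and the methyl group. The former H3 now sits on N8, which is drawn with a positive formal charge, and C3 is drawn with a negative formal charge. The hydrogen thus moves from a carbon to the nitrogen directly attached to that carbon. At the transition state the reacting atoms C3, H3 and N8 form a ring of three atoms.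

By what are reactions grouped with this one? The class is defined by the bonds that form and break (N8-H3 forms, and C3-H3 breaks), by one reactant molecule and by the data set of Grambow, Pattanaik and Green, computed anew at B3LYP-D3(BJ)/def2-SVP; nothing else is shared by rule. The numbers of the class are counted over 52 of the reactions of this class from the data set of Grambow, Pattanaik and Green that we have computed anew, drawn by lot, each with a path of our own that joins its two ends.

How far has the hydrogen to travel at the saddle point? For the breaking bond the collected transition states show a median C3-H3 length of 1.39 Å at the transition states of the class, with a 10th-percentile C3-H3 length of 1.35 Å. These lengths can be carried over to the present case. For the breaking bond, the class card's estimate of 1.39 Å for C3-H3 at the transition state, made without this reaction, came out exactly right. For the forming bond, the class card's estimate of 1.19 Å for N8-H3 at the transition state, made without this reaction, came out 0.03 Å too long. The optimised saddle point of this reaction itself has 1.16 Å for N8-H3 and 1.39 Å for C3-H3 at the transition state. On its place along the path, the saddle point is late.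

How high does the hydrogen shift lie in energy? For what comes next, the level is ωB97M-V/def2-TZVP//B3LYP-D3(BJ)/def2-SVP in the gas phase and the energies are given in electronic energy, unless something else is named; a barrier is counted from the minimum at the reactant end of the path. The anchor is a median barrier of the class of 75.6 kcal/mol in electronic energy above the minimum at the reactant end of the path. Toward the upper end of the distribution stands a 90th-percentile barrier of the class of 88.1 kcal/mol. The energy change between the two ends of the paths is described by a median reaction energy of the class of 49.7 kcal/mol in electronic energy.

How is the median turned into a number for a single reaction, and how good is such a number? The procedure takes a member out and reads the median of those that remain. Applied here, the class card's estimate of 75.7 kcal/mol for the barrier in electronic energy above the minimum at the reactant end of the path at ωB97M-V/def2-TZVP//B3LYP-D3(BJ)/def2-SVP in the gas phase, made without this reaction, came out 1.1 kcal/mol too high. How reliable the procedure is across the sample is told by a mean absolute error of 7.1 kcal/mol for the card's own estimate of the barrier in electronic energy (the median of the other members), each member left out in turn. As a count over the same sample, for 25% of the members the left-out estimate lies within two kcal/mol of the calculated barrier.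

What remains are the energies of this reaction's own path, from the neutral amine to the charge-separated product as drawn. Between the two minima the calculation finds a reaction energy of 49.7 kcal/mol in electronic energy between the minima at the two ends of the path at ωB97M-V/def2-TZVP//B3LYP-D3(BJ)/def2-SVP in the gas phase. The climb to the three-atom saddle point comes out as a barrier of 74.6 kcal/mol in electronic energy above the minimum at the reactant end of the path at ωB97M-V/def2-TZVP//B3LYP-D3(BJ)/def2-SVP in the gas phase.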